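`C[C:7](=[O:3])/[CH:2]=[CH:8]\[O:6][CH:1]=O`

The question is what putting a trifluoromethyl group in place of the hydrogen on C1 does to the barrier and the transition state of this migration.

The hydrogen member is drawn as `C[C:7](=[O:3])/[CH:2]=[CH:8]\[O:6][CH:1]=O>>C/[C:7]([O:3][CH:1]=O)=[CH:2]/[CH:8]=[O:6]`. C1 bears a hydrogen and a doubly bonded oxygen, and it is joined to O6. O6 sits on C8, C8 is double-bonded to C2, and C2 is joined to the ketone carbon C7, which bears O3 and a methyl group. The trifluoromethyl member, `C[C:7](=[O:3])/[CH:2]=[CH:8]\[O:6][C:1](=O)C(F)(F)F`, differs in one group: a trifluoromethyl group stands on C1 in place of the hydrogen. The varied group therefore sits on the atom that forms one bond and breaks another. As drawn, O3-C1 forms and O6-C1 breaks. C2-C8 drops to a single bond and C7-C2 rises to a double bond; O3-C7 drops to a single bond and C8-O6 rises to a double bond.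

The forecaster reasoned that the electrophilicity of C1 would govern the shift. It reasoned that O3 would attack C1 as the bond to O6 lengthened. A trifluoromethyl group should pull electron density out of the carbonyl group at C1, and that should make C1 more willing to accept O3. The forecaster judged that any penalty for the size of the group would be small beside this electronic gain. The forecaster expected the trifluoromethyl member to have the lower barrier, and it expected a clear gap between the two members.

What follows is electronic energy at ωB97M-V/def2-TZVP on geometries from B3LYP-D3(BJ)/def2-SVP in the gas phase wherever nothing else is named, with each barrier counted from the reactant at its lowest located minimum. The blind forecast that the trifluoromethyl member would have the lower barrier holds: the barrier in electronic energy above the reactant at its lowest located minimum at ωB97M-V/def2-TZVP//B3LYP-D3(BJ)/def2-SVP in the gas phase for the hydrogen member, 15.9 kcal/mol, is higher than that for the trifluoromethyl member, 12.0 kcal/mol. As for the size of the gap, the blind forecast of 4.0 kcal/mol for the gap by which the trifluoromethyl member would lie below the other, both barriers taken in electronic energy above the reactant at its lowest located minimum at ωB97M-V/def2-TZVP//B3LYP-D3(BJ)/def2-SVP in the gas phase, came out 0.1 kcal/mol too large, which counts as a hit. In the calculation, the barrier in electronic energy above the reactant at its lowest located minimum at ωB97M-V/def2-TZVP//B3LYP-D3(BJ)/def2-SVP in the gas phase of the trifluoromethyl member lies 3.9 kcal/mol below that of the hydrogen member.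

Now the two transition states, beginning with O3-C1, the bond that forms at C1. O3-C1 at the transition state of the trifluoromethyl member, 1.65 Å, is shorter than that bond at the transition state of the hydrogen member, 1.71 Å. The bond that breaks at C1 is the next to ask about. O6-C1 at the transition state of the trifluoromethyl member, 1.65 Å, is shorter than that bond at the transition state of the hydrogen member, 1.70 Å. Each member's two bonds can also be set against each other. O3-C1 at the transition state of the hydrogen member, 1.71 Å, and O6-C1, 1.70 Å, are about the same. O3-C1 at the transition state of the trifluoromethyl member, 1.65 Å, and O6-C1, 1.65 Å, are about the same.

How far have these two bonds come at the saddle point? By bond order is meant the Wiberg bond order in the IAO basis, at B3LYP-D3(BJ)/def2-SVP. The two members are about the same in the share of its change in bond order that O3-C1 has made and the share of its change in bond order that O6-C1 has made, all at the transition state, and the transition state is central in both members.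

The step ends at `C/C(=C/C=O)OC=O` and at `C/C(=C/C=O)OC(=O)C(F)(F)F`. For these two ends, the reaction energy in electronic energy between the separate, relaxed molecules of the two sides at ωB97M-V/def2-TZVP//B3LYP-D3(BJ)/def2-SVP in the gas phase for the hydrogen member, 2.7 kcal/mol, and that for the trifluoromethyl member, 2.4 kcal/mol, are about the same. Finally, the barrier in electronic energy above the reactant at its lowest located minimum at B3LYP-D3(BJ)/def2-SVP in the gas phase for the trifluoromethyl member, 11.1 kcal/mol, is lower than that for the hydrogen member, 14.5 kcal/mol.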